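On seeing `C/[CH:1]=[CH:2]\[CH2:5][O:9]/[CH:7]=[CH:3]/c1cccc(Cl)c1>>C[C@H:1]([CH:2]=[CH2:5])[C@@H:3](c1cccc(Cl)c1)[CH:7]=[O:9]`, the forecaster thought of a single move through a ring of six atoms. The step drawn here, read from left to right, is a Claisen-type [3,3]-sigmatropic rearrangement of an allyl vinyl or allyl aryl ether, sulfide or amine.

What the drawing gives, for my own later use. In the reactant O9 sits between C5 and C7, with C5 joined to C2 and C7 joined to C3. C2-C1 is a double bond, and C1 bears the methyl group. C3 carries the aryl ring with its chlorine and is double-bonded to C7. Reading along the chain C1, C2, C5, O9, C7, C3 and closing it at C3-C1 gives the ring of six atoms. O9-C5 breaks and C3-C1 forms. C7-O9 rises to a double bond, and so does C5-C2. C3-C7 drops to a single bond, and so does C2-C1. In the product C7 is an aldehyde carbon, and C1 and C3 are stereocentres.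

The forecaster reasoned that the aryl ring on C3 would delocalize the partial radical or anionic character developing there. It reasoned that this ring should pull the barrier below that of the bare system. The forecaster judged that the methyl group on C1 would lower the barrier a little more. A small cost from the Z alkene was expected against that. For the geometry the forecaster expected the same aryl ring to loosen the transition state. O9-C5 and C3-C1 should then both be on the long side. Overall the transition state should sit between reactant and product, neither early nor late.

On to the calculation. The path has a single stage. The saddle point has the chair shape: the six atoms of the ring lie roughly as in the chair form of cyclohexane.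

For the new bond the calculation has C3-C1 measuring 1.57 Å at the product end of the path and C3-C1 measuring 2.47 Å at the transition state. The forecast of 2.25 Å for C3-C1 came out 0.22 Å too short. For the ether bond the computed values are O9-C5 measuring 1.43 Å at the reactant end of the path and O9-C5 measuring 2.02 Å at the transition state. The forecast of 1.95 Å for O9-C5 came out 0.07 Å too short, which counts as a hit.

Now the electrons: the charges are IAO charges and the bond orders are of Wiberg's kind, in the IAO basis, at B3LYP-D3(BJ)/def2-SVP. The two bonds that form and break carry a bond order of 0.24 for C3-C1 at the transition state and a bond order of 0.35 for O9-C5. On the carbonyl side of the ring, a bond order of 1.46 for C7-O9 stands beside a bond order of 1.42 for C3-C7. On the opposite side, a bond order of 1.43 for C5-C2 stands beside a bond order of 1.50 for C2-C1. On the oxygen the computed charges are -0.32 e on O9 at the reactant end of the path and -0.42 e on O9 at the transition state. The carbon at the other end of that bond has -0.04 e on C5 at the reactant end of the path and -0.14 e on C5 at the transition state.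

How far along is the saddle point? C3-C1 stands at 26% of its change in bond order, and O9-C5 stands at 62% of its change in bond order. At the transition state, C3-C1 is less advanced than O9-C5. On average the two forming and breaking bonds stand at 44% of their change in bond order at the transition state. The blind forecast that the transition state would be central holds: this is a central transition state.

Energies now. Unless something else is named, barriers are counted from the minimum at the reactant end of the path and given in free energy (harmonic, 1 M), in the gas phase, at ωB97M-V/def2-TZVP//B3LYP-D3(BJ)/def2-SVP. For the overall step the calculation has a -11.0 kcal/mol reaction energy between the minima at the two ends of the path, in free energy (harmonic, 1 M) at ωB97M-V/def2-TZVP//B3LYP-D3(BJ)/def2-SVP in the gas phase. How far does a continuum medium move the barrier? At B3LYP-D3(BJ)/def2-SVP, in electronic energy, the SMD (solvation model based on density) continuum model of toluene in place of the gas phase moves the barrier, counted from the reactant at its lowest located minimum, by 0.2 kcal/mol: the two values count as about the same. At B3LYP-D3(BJ)/def2-SVP, in electronic energy, the SMD (solvation model based on density) continuum model of acetonitrile in place of the gas phase moves the barrier, counted from the reactant at its lowest located minimum, by 0.1 kcal/mol: the two values count as about the same.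

Now the climb itself. Level after level on the same structures (the saddle point and the minima on both sides, from B3LYP-D3(BJ)/def2-SVP), the barrier in free energy (harmonic, 1 M) above the minimum at the reactant end of the path in the gas phase reads 25.5 kcal/mol at B3LYP-D3(BJ)/def2-SVP, 30.1 kcal/mol at B3LYP/6-31G(d), 24.2 kcal/mol at B3LYP-D3(BJ)/def2-TZVP, 32.7 kcal/mol at M06-2X/6-31G(d) and 31.5 kcal/mol at ωB97M-V/def2-TZVP. The blind forecast of 27.5 kcal/mol for the barrier in free energy (harmonic, 1 M) above the minimum at the reactant end of the path at ωB97M-V/def2-TZVP//B3LYP-D3(BJ)/def2-SVP in the gas phase came out 4.0 kcal/mol too low.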